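In `C/[N:8]=[CH:2]/[O:7][C:6](=O)c1cccc(C(F)(F)F)c1>>C[N:8]([CH:2]=[O:7])[C:6](=O)c1cccc(C(F)(F)F)c1` the bond to be made is N8-C6 and the bond to be broken is O7-C6. The step drawn here, read from left to right, is a Mumm rearrangement. One molecule enters and one leaves, and the two structures are isomers. The reactant is an open chain whose reacting atoms run N8, C2, O7, C6: a carbon-nitrogen double bond, then an oxygen that bridges two carbons, then an acyl carbon. N8 bears a methyl group and is double-bonded to C2. C2 carries one hydrogen and is singly bonded to O7. O7 has only two neighbours, C2 and C6. C6 is a carbonyl carbon: beside O7 it holds a doubly bonded oxygen, which takes part in none of the bond changes, and a benzene ring. That six-membered ring carries a trifluoromethyl group meta to the carbonyl substituent, and none of its bonds changes. In the chain, N8 and C6 stand three bonds apart, with C2 and O7 between them. The acyl group, made up of C6, its carbonyl oxygen and its aryl ring, therefore passes intact from O7 to N8. Two further bonds change their order as drawn: C2-O7 rises to a double bond, and C2-N8 drops to a single bond. The product `C[N:8]([CH:2]=[O:7])[C:6](=O)c1cccc(C(F)(F)F)c1` has N8 singly bonded to three carbons, namely the methyl carbon, C2 and C6, while C2, with its hydrogen and O7, is now a formyl group. The geometries come from B3LYP-D3(BJ)/def2-SVP; the barriers, electronic energies in the gas phase, count from the reactant at its lowest located minimum. Between B3LYP-D3(BJ)/def2-SVP and B3LYP-D3(BJ)/def2-TZVP this step's barrier moves by -0.6 kcal/mol: from 22.8 kcal/mol to 22.2 kcal/mol. The class's own record, 39 steps computed alike: a median move of 0.0 kcal/mol, eight of ten from -0.5 kcal/mol to +0.5 kcal/mol: this step lies under the lower end of that span. Between B3LYP-D3(BJ)/def2-SVP and B3LYP-D3(BJ)/def2-TZVP the class's median move is small, 0.0 kcal/mol: on a next step of this class computed alike it is the allowance that counts: 0.5 kcal/mol around the barrier at B3LYP-D3(BJ)/def2-SVP with the median added, as in eight of ten or more of these steps. For this step the sum is 22.8 kcal/mol and the barrier at B3LYP-D3(BJ)/def2-TZVP 22.2 kcal/mol: 0.6 kcal/mol apart, outside the allowance.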